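In `COCc1cccc[n:2]1` the ring nitrogen N2 has a methoxymethyl group on the ring carbon next to it, and in `C#C[CH2:5][Br:1]` the methylene carbon C5 carries Br1 and an ethynyl group. The step as a whole is drawn as `COCc1cccc[n:2]1.C#C[CH2:5][Br:1]>>C#C[CH2:5][n+:2]1ccccc1COC.[Br-:1]`. Two bonds change: N2-C5 forms and C5-Br1 breaks. The product `C#C[CH2:5][n+:2]1ccccc1COC` carries a formal positive charge on N2, and `[Br-]` is the bromide ion. The methoxymethyl group and the ethynyl group are drawn unchanged on both sides. As drawn, from left to right, this step is a Menshutkin-type alkylation of an azine at nitrogen by an alkyl halide.

From these structures alone, the forecaster reasoned that N2 would attack C5 from the back and expel bromide in one continuous motion, with a single transition state and no intermediate. The alkyne next to C5 was thought to lower the barrier, and bromide should leave readily. The methoxymethyl group beside N2 was thought to impede the attack somewhat, and the polar medium should favour the charged transition state. The forecaster expected C5-Br1 to lead N2-C5, since the heavy, soft bond to bromine should loosen readily. Since the ionic products should be stabilised by the medium, the forecaster judged that the transition state would be central.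

For the energies along the path, the level is B3LYP-D3(BJ)/ma-def2-SVP (with p functions on hydrogen) in a conductor-like polarizable continuum model of acetonitrile and the energies are given in electronic energy, unless something else is named; a barrier is counted from the complex of the two partners; the geometries were optimised in that medium too. Throughout, by bond order is meant the Wiberg bond order in the IAO basis.

How many stages does the path run through? The blind forecast that the path would run in one stage holds: the path has a single stage.

The atoms to look at are N2, C5 and Br1. 25% into the stretch of the path in which the bonds change, the electronic energy at B3LYP-D3(BJ)/ma-def2-SVP (with p functions on hydrogen) in a conductor-like polarizable continuum model of acetonitrile stands at 11.6 kcal/mol above the complex of the two partners; N2-C5 is 2.42 Å long (bond order 0.13), C5-Br1 is 2.32 Å long (0.67).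

Where does the transition state lie? The transition state comes at 44% of the stretch of the path in which the bonds change. The blind forecast that the transition state would be central holds: the two forming and breaking bonds have made 41% of their change in bond order at the transition state, on average: by that measure (under 40% early, over 60% late) it is central; where it lies on the way, in per cent of the stretch, is another measure.

How high is the barrier? The calculation gives a barrier of 21.0 kcal/mol in electronic energy above the complex of the two partners at ωB97M-V/def2-TZVP//B3LYP-D3(BJ)/ma-def2-SVP (with p functions on hydrogen) in a conductor-like polarizable continuum model of acetonitrile. The profile along the path has a barrier of 14.0 kcal/mol in electronic energy above the complex of the two partners at B3LYP-D3(BJ)/ma-def2-SVP (with p functions on hydrogen) in a conductor-like polarizable continuum model of acetonitrile. The blind forecast of 21.0 kcal/mol for the barrier in electronic energy above the complex of the two partners at B3LYP-D3(BJ)/ma-def2-SVP (with p functions on hydrogen) in a conductor-like polarizable continuum model of acetonitrile was 7.0 kcal/mol too high.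

Each changing bond can also be followed on its own. C5-Br1 reaches half of its change at 42% of the stretch of the path in which the bonds change, and N2-C5 reaches half of its change at 60% of that stretch. The blind forecast that C5-Br1 would change before N2-C5 along the path has the numbers leaning in its favour: they put C5-Br1 ahead, though not by enough on every measure for a firm call.

The bonds to look at now are N2-C5 and C5-Br1. 100% into the stretch of the path in which the bonds change, the electronic energy at B3LYP-D3(BJ)/ma-def2-SVP (with p functions on hydrogen) in a conductor-like polarizable continuum model of acetonitrile stands at 8.6 kcal/mol below the complex of the two partners; N2-C5 is 1.62 Å long (bond order 0.85), C5-Br1 is 3.04 Å long (0.04). The point at 100% of that stretch is not the path's end: its energy stands 10.7 kcal/mol above the minimum at the product end of the path. The step has a reaction energy of -19.3 kcal/mol in electronic energy between the minima at the two ends of the path at B3LYP-D3(BJ)/ma-def2-SVP (with p functions on hydrogen) in a conductor-like polarizable continuum model of acetonitrile.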